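I take the reaction as drawn: `C[N:6]([CH3:3])[CH2:2]C.[O:9]=[CH2:4]>>C[N:6]=[CH2:3].C[CH2:2][O:9][CH3:4]`.

Two bonds have to be made, C4-H3 and C2-O9. Two have to be broken, H3-C3 and C2-N6. I read the atoms off the drawing. N6 in the amine `C[CH2:2][N:6](C)[CH3:3]` carries three carbons: C2, the methylene end of the ethyl group; C3, a methyl carbon that bears H3; and a second methyl group that stays put. In the carbonyl compound `[CH2:4]=[O:9]`, O9 is doubly bound to C4. H3 has to travel from C3 to C4. C2 has to travel from N6 to O9. Two more changes go with these: C3-N6 rises to a double bond, and C4-O9 drops to a single bond. The imine `[CH2:3]=[N:6]C` and the ether `C[CH2:2][O:9][CH3:4]` are what the drawing ends with. I trace the loop: C4, H3, C3, N6, C2, O9, and back to C4. At the transition state the reacting atoms form a ring of six atoms.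

Three things are open. Where on the path does the transition state lie? How high is the barrier? Do the four bonds change together, or one after the other? I commit to watching two pairs: C4-H3 with H3-C3, which share H3, and C2-O9 with C2-N6, which share C2.

I fix my terms now. Energies are given in electronic energy at B3LYP-D3(BJ)/def2-SVP in the gas phase, unless something else is named, and a barrier is counted from the complex of the two partners. For the bonds, bond orders are Wiberg bond orders in the IAO basis and charges are IAO charges.

I start walking from the reactant end. My first stop: which carbon is H3 bound to, and which atom is C2 bound to? 24% into the stretch of the path in which the bonds change, the electronic energy at B3LYP-D3(BJ)/def2-SVP in the gas phase stands at 42.7 kcal/mol above the complex of the two partners; C4-H3 is 1.22 Å long (bond order 0.73), C2-O9 is 2.57 Å long (0.02), H3-C3 is 1.88 Å long (0.19), C2-N6 is 1.48 Å long (0.95).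

I move on to the top of the climb. Where is it? The transition state comes at 67% of the stretch of the path in which the bonds change, and judged by how far the bond changes have come, the transition state is late. I want its height next. The saddle point carries a barrier in electronic energy above the complex of the two partners at B3LYP-D3(BJ)/def2-SVP in the gas phase that comes to 87.5 kcal/mol; beside it stands a barrier in electronic energy above the complex of the two partners at ωB97M-V/def2-TZVP//B3LYP-D3(BJ)/def2-SVP in the gas phase that comes to 93.4 kcal/mol.

Now the sequence, pair by pair. I begin with the two bonds that share H3. Along the path H3-C3 and C4-H3 change together. Then I set the bonds at C2 against H3-C3. Along the path C2-O9 lags behind H3-C3, and along the path C2-N6 lags behind H3-C3. How does the path run as a whole? The path runs in two stages through a single transition state, with no minimum between them.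

One stop remains, at the close of the stretch. I look at the same four bonds again, and at C2 above all: which of its two neighbours, N6 or O9, is it bound to now? 100% into the stretch of the path in which the bonds change, the electronic energy at B3LYP-D3(BJ)/def2-SVP in the gas phase stands at 47.4 kcal/mol above the complex of the two partners; C4-H3 is 1.11 Å long (bond order 0.93), C2-O9 is 1.72 Å long (0.84), H3-C3 is 2.28 Å long (0.02), C2-N6 is 2.42 Å long (0.03).

At 100% of that stretch the path is not yet at its end: the energy there lies 39.2 kcal/mol above the minimum at the product end of the path. The calculation gives an 8.2 kcal/mol reaction energy in electronic energy between the minima at the two ends of the path at B3LYP-D3(BJ)/def2-SVP in the gas phase.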